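How do I read this reaction from its structures, and what barrier do I take for it?

Begin with the ring of five reacting atoms at the saddle point, and keep the reaction as drawn beside it: `CC(=O)[C:3]#[N+:9][O-:1].CCO[C:6]#[CH:2]>>CCO[c:6]1[c:3](C(C)=O)[n:9][o:1][cH:2]1`. As drawn, from left to right, this step is a 1,3-dipolar cycloaddition of a nitrile oxide to an alkyne.

Three of those five atoms come from the nitrile oxide `CC(=O)[C:3]#[N+:9][O-:1]`: C3, N9 and O1, in a row. C3 is joined to N9 by a triple bond, N9 carries the positive formal charge, and O1, at the end of the row, carries the negative one. The other two atoms come from the alkyne `[CH:2]#[C:6]OCC`: C6 and C2, joined by a triple bond.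

Now look at what each atom bears beyond its reacting neighbours. C3 carries an acetyl group, bonded through its carbonyl carbon. C6 carries an ethoxy group, bonded through its oxygen. C2 is the terminal carbon of the alkyne and carries one hydrogen. The acetyl and ethoxy groups are drawn the same on both sides of the arrow.

Two bonds form, and each joins one molecule to the other. C3-C6 forms at the carbon end of the nitrile oxide, and O1-C2 forms at its oxygen end. Read this pairing with care: the carbon with the ethoxy group bonds to the carbon with the acetyl group, and the terminal carbon bonds to oxygen. The triple bond C3-N9 ends as a double bond, and the triple bond C6-C2 ends as a double bond. N9-O1 is drawn as a single bond on both sides.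

What is new in the product `CCOc1conc1C(C)=O` is a closed ring with no formal charges, in which the acetyl and ethoxy groups stand on neighbouring carbons and the hydrogen stands on the carbon bonded to oxygen.

In this class two molecules meet at the saddle point; level, geometries and harmonic frequencies: B3LYP-D3(BJ)/def2-SVP; ideal gases, 298.15 K, 1 atm each; barriers count from the separated molecules. From electronic to Gibbs free energy a barrier adds three changes: zero-point energy, thermal enthalpy, and entropy times minus the temperature. The barrier goes from 10.5 kcal/mol in electronic energy to 23.9 kcal/mol in free energy: by +13.4 kcal/mol. By itself the entropy term is +13.2 kcal/mol: two molecules that moved freely are one unit at the saddle point, and that motion is now vibration. 118 reactions of the class are counted: their median correction is +13.4 kcal/mol, and four of five run from +11.8 kcal/mol to +15.2 kcal/mol; here it lies inside that range. A margin of 1.8 kcal/mol around the electronic barrier plus 13.4 kcal/mol took in at least four in five of these reactions: keep it for a further reaction. Here: 10.5 kcal/mol plus 13.4 kcal/mol makes 23.9 kcal/mol, against 23.9 kcal/mol computed: 0.0 kcal/mol apart, inside the margin.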